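On the ring of `C[Si](C)(C)[C:6]1=[CH:9][CH:8]=[CH:4][C@@H:7]1[SiH3:3]`, two silyl groups stand on neighbouring carbons. C7 is the saturated ring carbon: it carries the plain silyl group, which is Si3 with its three hydrogens, and one hydrogen of its own. C6, bonded directly to C7, carries the trimethylsilyl group, with its three methyl groups on silicon. The ring has five carbon atoms. Going round from C7 on the side away from C6, you meet C4, then C8, then C9, and C9 is bonded back to C6. C4, C8 and C9 each carry one hydrogen and no other group. C4 and C8 share one of the ring's double bonds; C6 and C9 share the other.

In the reaction, Si3 moves off C7 and onto C4, the ring neighbour of C7 on the other side: Si3-C4 forms and Si3-C7 breaks. In the same step, the double bonds of the ring shift round: C7-C6 rises to a double bond, C8-C9 rises to a double bond, C4-C8 drops to a single bond and C9-C6 drops to a single bond.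

The product is `C[Si](C)(C)[C:6]1=[CH:7][C@@H:4]([SiH3:3])[CH:8]=[CH:9]1`. C4 is now the saturated ring carbon, holding the silyl group and its one hydrogen. C7 keeps its hydrogen and is now a double-bond carbon, with C6 as its partner. The trimethylsilyl group stays on C6 throughout. The two silyl groups now sit on ring carbons with C7 between them. Reactant and product are isomers, each with one saturated ring carbon and two ring double bonds.

As drawn, this reaction is a [1,5]-sigmatropic shift of a silyl group around a cyclopentadiene ring; a card of that class is counted over 43 such reactions that we have computed ourselves, each with a path that joins its two ends; all of them are computed here along the path that moves the silyl group from the saturated ring carbon to the neighbouring ring carbon on the side away from the ring's other group, and start from a 5-(dimethylsilyl)cyclopentadiene with a group at position 1, a 5-silylcyclopentadiene with a group at position 1 or a 5-(trimethylsilyl)cyclopentadiene with a group at position 1. The level is ωB97M-V/def2-TZVP//B3LYP-D3(BJ)/def2-SVP in the gas phase, the energies are electronic, and a barrier counts from the minimum at the reactant end of the path. Eight of ten barriers of the card lie between 12.3 kcal/mol and 14.3 kcal/mol; the median is 12.8 kcal/mol. As an estimate for a member left out, the median of the others has a mean absolute error of 0.7 kcal/mol; for 91% of the members it lies within two kcal/mol. Made without this reaction, the estimate is 12.8 kcal/mol. The calculation gives a barrier of 12.6 kcal/mol. That lies inside the span of the card's middle eight tenths. The estimate is 0.2 kcal/mol too high; this miss is smaller than the card's mean error, 0.7 kcal/mol. At the saddle point, Si3-C4 measures 2.14 Å to 2.20 Å in eight of ten of the card's reactions, 2.15 Å by the card's estimate and 2.14 Å in the calculation; Si3-C7 measures 2.14 Å to 2.19 Å in eight of ten of the card's reactions, 2.16 Å by the card's estimate and 2.16 Å in the calculation. The saddle point is central, judged by how far the bond changes have come.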